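How close do the two reacting carbons stand at the saddle point, and how high is the barrier to reach it? The step is drawn as `C1[C@H](C(=C)c2ccc(cc2)C(C)=C)[C@H](CC(=O)O)[CH:7]N1.O=C(OC)[CH:6]=[CH2:4]>>[C@H:7]1([CH2:4][CH:6]C(OC)=O)NC[C@@H]([C@@H]1CC(=O)O)C(c1ccc(C(=C)C)cc1)=C`. As drawn, the step is an attack of a carbon radical on an alkene with an acceptor group. The substrate holds a five-membered ring with one nitrogen. Its radical centre, C7, is a ring carbon bonded to that nitrogen and to a ring carbon that bears a side chain ending in a carboxylic acid group. In the methyl acrylate, C6 carries the ester group and C4 is the methylene end. One bond forms, C7-C4, and C4-C6 falls to a single bond. The product has its unpaired electron on C6, beside the ester group, and is drawn with a defined configuration at C7. What, then, are the lengths of these two bonds at the transition state? The optimised structure has C7-C4 at 2.27 Å in the transition state and C4-C6 at 1.36 Å at the saddle point. For comparison, the alkene bond appears as C4-C6 at 1.32 Å at the reactant end of the path and C4-C6 at 1.48 Å in the path's last minimum. The new bond appears as C7-C4 at 1.54 Å at the path's product end. How much energy does this geometry demand? The scale is gas-phase electronic energy, from the complex of both partners. Behind geometries and energies stands the neural network potential OrbMol v2. The calculation shows a barrier of 3.0 kcal/mol. Where does the step finish in energy? The computed step has a -19.7 kcal/mol reaction energy from start to end of the path. A single conformer and arrangement of the partners was followed, and a lower one may exist. The potential stands in for ωB97M-V with def2-TZVPD.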